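`Clc1ccc([N+:1]([CH-:7][CH:8]=[CH2:9])=[CH2:6])cc1`

What has to be made and unmade among C6-C9, N1-C6, C7-C8 and C8-C9 in the step `Clc1ccc([N+:1]([CH-:7][CH:8]=[CH2:9])=[CH2:6])cc1>>Clc1ccc([N:1]2[CH:7]=[CH:8][CH2:9][CH2:6]2)cc1`? The step drawn here, read from left to right, is a 1,5-electrocyclisation of a C-vinyl azomethine ylide.

C6-C9 forms, and it is the one new bond between the reacting atoms. N1-C6 drops to a single bond. C8-C9 drops to a single bond. C7-C8 rises to a double bond. The reactant `[CH2:9]=[CH:8][CH-:7][N+:1](=[CH2:6])c1ccc(Cl)cc1` is neutral overall and carries two opposite formal charges: the positive charge stands on N1, the negative charge on C7. N1 bears three groups: a chlorophenyl ring, with the chlorine para to N1; the methylene end C6, joined to N1 by a double bond; and C7. C7 bears one hydrogen and links N1 to C8. C8 also bears one hydrogen and is joined by a double bond to C9, the second methylene end. The reacting atoms therefore make up an open chain of five atoms, running C6, N1, C7, C8, C9, with a methylene group at each terminus. Beyond hydrogen, the chlorophenyl ring on N1 is the only substituent on this chain. No hydrogen changes its place between the two drawn structures: C6 and C9 carry two hydrogens on each side of the arrow, C7 and C8 one. What is new in the product `Clc1ccc([N:1]2[CH:7]=[CH:8][CH2:9][CH2:6]2)cc1` is a five-membered ring that contains N1 and carries one double bond; the formal charges are gone, and N1 is a neutral nitrogen that still bears the chlorophenyl ring.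

Gas phase, electronic energies, barriers from the reactant at its lowest located minimum; the geometries come from B3LYP-D3(BJ)/def2-SVP. This step's barrier is 8.8 kcal/mol at M06-2X/def2-TZVP and 7.3 kcal/mol at ωB97M-V/def2-TZVP: it moves by -1.5 kcal/mol. Eight of ten of the 93 steps of its class computed alike show a move between -2.4 kcal/mol and -1.4 kcal/mol, with a median of -1.6 kcal/mol: this step lies inside that span. The barrier at M06-2X/def2-TZVP with the class's median added came within 0.8 kcal/mol of the barrier at ωB97M-V/def2-TZVP in eight of ten or more of these steps: allow for as much on a next step of the class. For this step the sum is 7.2 kcal/mol and the barrier at ωB97M-V/def2-TZVP 7.3 kcal/mol: 0.1 kcal/mol apart, within the allowance; with nothing added the two barriers lie 1.5 kcal/mol apart; this step is one of the 93 steps counted.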